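Bonds to make and break in `C[C:4](C)([CH2:2]CC#N)[N+:6](C)(C)[O-:9]>>C[C:4](C)=[CH:2]CC#N.C[N:6](C)[OH:9]`: H2-O9 forms, while H2-C2 and C4-N6 break. The step drawn here, read from left to right, is a Cope elimination.

Reading the left side for my own later use: N6 carries the formal positive charge and O9 the formal negative one, and N6 also holds two methyl groups. C4 holds two methyl groups plus N6. Its neighbour C2 holds H2 and a chain that ends in the cyano group. So H2 has to pass from C2 to O9 while N6 leaves C4. On the right, C2-C4 rises to a double bond in `CC(C)=CCC#N`, and N6 and O9 stay bonded in the neutral `CN(C)O`.

The saddle point and the minima on both sides were optimised at B3LYP-D3(BJ)/def2-SVP, and every other level here is a single point on those structures. Two questions to keep open. How high is the saddle point above the reactant? How far does that number differ from one level to the next?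

Convention for these notes: unless something else is named, barriers are counted from the reactant at its lowest located minimum and given in electronic energy, in the gas phase, at B3LYP-D3(BJ)/def2-SVP. The step has a barrier of 15.5 kcal/mol at B3LYP-D3(BJ)/def2-SVP in the gas phase, in electronic energy, above the reactant at its lowest located minimum. The overall step comes with a 4.6 kcal/mol reaction energy at B3LYP-D3(BJ)/def2-SVP in the gas phase, in electronic energy, between the separate, relaxed molecules of the two sides.

Start with the level that lacks the dispersion term. This single point yields a barrier of 15.4 kcal/mol at B3LYP/def2-SVP//B3LYP-D3(BJ)/def2-SVP in the gas phase, in electronic energy, above the reactant at its lowest located minimum. For the overall step it returns a -6.0 kcal/mol reaction energy at B3LYP/def2-SVP//B3LYP-D3(BJ)/def2-SVP in the gas phase, in electronic energy, between the separate, relaxed molecules of the two sides. Note the shift: from B3LYP-D3(BJ)/def2-SVP to B3LYP/def2-SVP//B3LYP-D3(BJ)/def2-SVP the barrier, counted from the reactant at its lowest located minimum, moves by 0.1 kcal/mol: the two values count as about the same; both barriers are in electronic energy in the gas phase.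

Now another functional on the same basis set. Here the step has a barrier of 17.4 kcal/mol at PBE0-D3(BJ)/def2-SVP//B3LYP-D3(BJ)/def2-SVP in the gas phase, in electronic energy, above the reactant at its lowest located minimum. The two sides are separated by a 7.8 kcal/mol reaction energy at PBE0-D3(BJ)/def2-SVP//B3LYP-D3(BJ)/def2-SVP in the gas phase, in electronic energy, between the separate, relaxed molecules of the two sides. Against the starting level, from B3LYP-D3(BJ)/def2-SVP to PBE0-D3(BJ)/def2-SVP//B3LYP-D3(BJ)/def2-SVP the barrier, counted from the reactant at its lowest located minimum, rises by 1.9 kcal/mol; both barriers are in electronic energy in the gas phase.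

Next, functional and basis set both change. This single point yields a barrier of 26.8 kcal/mol at M06-2X/6-31G(d)//B3LYP-D3(BJ)/def2-SVP in the gas phase, in electronic energy, above the reactant at its lowest located minimum. For the overall step it returns a 10.3 kcal/mol reaction energy at M06-2X/6-31G(d)//B3LYP-D3(BJ)/def2-SVP in the gas phase, in electronic energy, between the separate, relaxed molecules of the two sides. Write down the shift as well: from B3LYP-D3(BJ)/def2-SVP to M06-2X/6-31G(d)//B3LYP-D3(BJ)/def2-SVP the barrier, counted from the reactant at its lowest located minimum, rises by 11.3 kcal/mol; both barriers are in electronic energy in the gas phase.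

Finally, that functional stays and the basis set changes. The step here has a barrier of 26.2 kcal/mol at M06-2X/6-311+G(d,p)//B3LYP-D3(BJ)/def2-SVP in the gas phase, in electronic energy, above the reactant at its lowest located minimum. The two sides are separated by a 5.9 kcal/mol reaction energy at M06-2X/6-311+G(d,p)//B3LYP-D3(BJ)/def2-SVP in the gas phase, in electronic energy, between the separate, relaxed molecules of the two sides. The entry that closes my list: from B3LYP-D3(BJ)/def2-SVP to M06-2X/6-311+G(d,p)//B3LYP-D3(BJ)/def2-SVP the barrier, counted from the reactant at its lowest located minimum, rises by 10.7 kcal/mol; both barriers are in electronic energy in the gas phase.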